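On seeing `O=[N+]([O-])c1cccc(/[CH:1]=[CH:4]/[CH2:5][O:7][CH:8]=[CH2:3])c1>>O=[N+]([O-])c1cccc([C@H:1]([CH2:3][CH:8]=[O:7])[CH:4]=[CH2:5])c1`, the forecaster thought of six atoms in one cyclic array.

As drawn, from left to right, this step is a Claisen-type [3,3]-sigmatropic rearrangement of an allyl vinyl or allyl aryl ether, sulfide or amine.

What must change can be read off the drawing. C3-C1 forms and O7-C5 breaks. C8-O7 rises to a double bond and C3-C8 drops to a single bond. C5-C4 rises to a double bond and C4-C1 drops to a single bond. The nitrophenyl ring stands on C1, with its nitro group meta to that carbon.

How high should the climb be? The forecaster reasoned that the ring on C1 would lose its conjugation with the double bond, since C1 ends as a saturated carbon. It argued that this loss would cost energy along the path. The barrier should therefore sit above that of the bare parent ether. The forecaster assumed that the meta nitro group would act mainly by induction. It thought that this group should leave the barrier no higher and might trim it a little. The forecaster concluded that these two effects would give a single figure for the barrier.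

How long should the two changing bonds be at the saddle point? The forecaster reasoned that an aryl group on C1 would make the forming side looser and the breaking side more advanced, because the ring could delocalize partial radical or anionic character on C1 while the new bond was still long. It expected C3-C1 to lie somewhat beyond the usual value and O7-C5 to be stretched.

What look should the transition state have? The forecaster concluded that it would be central, neither early nor late.

The energies come next, starting with the two ends of the path. The setting, unless another is named: electronic energy, ωB97X-D/def2-TZVP//B3LYP-D3(BJ)/def2-SVP, the gas phase, with a barrier measured from the reactant at its lowest located minimum. Over the whole step the calculation finds a reaction energy of -14.5 kcal/mol at ωB97X-D/def2-TZVP//B3LYP-D3(BJ)/def2-SVP in the gas phase, in electronic energy, between the reactant and the product, each at its lowest located minimum. The path between those ends has a 34.4 kcal/mol barrier at ωB97X-D/def2-TZVP//B3LYP-D3(BJ)/def2-SVP in the gas phase, in electronic energy, above the reactant at its lowest located minimum. The blind forecast of 29.0 kcal/mol for the barrier in electronic energy above the reactant at its lowest located minimum at ωB97X-D/def2-TZVP//B3LYP-D3(BJ)/def2-SVP in the gas phase turned out 5.4 kcal/mol too low.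

Now the bond that closes. The optimised path has a C3-C1 distance of 1.54 Å at the product end of the path and a C3-C1 distance of 2.37 Å at the transition state. The forecast of 2.35 Å for C3-C1 turned out 0.02 Å too short, which counts as a hit.

Then the bond that opens. Along this one the computed path runs from an O7-C5 distance of 1.42 Å at the reactant end of the path to an O7-C5 distance of 1.99 Å at the transition state. The forecast of 1.92 Å for O7-C5 turned out 0.07 Å too short, which counts as a hit.

What do the bonds of the ring look like in electronic terms? Bond orders are Wiberg bond orders in the IAO basis and charges are IAO charges, at B3LYP-D3(BJ)/def2-SVP. The optimised structure carries a C3-C1 bond order of 0.30 at the transition state and an O7-C5 bond order of 0.38. Around the ring, the calculation has a C8-O7 bond order of 1.43 and a C5-C4 bond order of 1.44. Beside these stand a C3-C8 bond order of 1.50 and a C4-C1 bond order of 1.45.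

Where does charge sit at the two ends of the opening bond? The oxygen goes from -0.33 e on O7 at the reactant end of the path to -0.41 e on O7 at the transition state. Its carbon partner goes from -0.03 e on C5 at the reactant end of the path to -0.13 e on C5 at the transition state.

The last question is how far the step has come at its saddle point. The path has a single stage. Along the path O7-C5 changes before C3-C1, and at the transition state, O7-C5 is further along than C3-C1. C3-C1 stands at 31% of its change in bond order at the transition state, and O7-C5 stands at 60% of its change in bond order. On average the two forming and breaking bonds stand at 45% of their change in bond order. The blind forecast that the transition state would be central holds: the transition state is central.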